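In `C[N-:1][N+:5]([C:3](=O)O)=[CH2:7]` the two nitrogen atoms N1 and N5 are directly bonded. N1 carries a methyl group and a formal negative charge; N5 carries a formal positive charge, a double bond to the methylene carbon C7, and the carboxylic acid group through its carbonyl carbon C3. In the product `C[N:1]([C:3](=O)O)[N:5]=[CH2:7]` the same acid group sits on N1, both formal charges are gone, and N5 keeps only its link to N1 and its double bond to C7. Two bonds change as drawn: N1-C3 forms and C3-N5 breaks. C3 moves from one nitrogen to its neighbour, so N1, C3 and N5 close a ring of three atoms at the transition state.

Several things are left open by the drawing. How close has C3 come to N1 at the saddle point, and how much has it let go of N5? Does the negative charge drawn on N1 appear in the computed charges? Where between the two minima does the saddle point lie?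

The geometry answers the question of distances: N1-C3 at the transition state, 1.73 Å, is longer than C3-N5, 1.53 Å. For reference, the old bond starts from a C3-N5 distance of 1.48 Å at the reactant end of the path, and the new one ends at an N1-C3 distance of 1.39 Å at the product end of the path.

For the electronic picture, by bond order is meant the Wiberg bond order in the IAO basis, by charge the IAO charge. The nitrogen that receives the acid group bears a charge of -0.32 e on N1 at the reactant end of the path, and the carbon it attacks bears a charge of 0.60 e on C3. How do the two bonds to C3 share its valence at the saddle point? At this level the bond order of C3-N5 at the transition state, 0.68, is larger than that of N1-C3, 0.47. Set against the whole change that each bond has to undergo, N1-C3 has made 43% of its change in bond order at the transition state, while C3-N5 has made 24% of its change in bond order. In this measure N1-C3 is further along than C3-N5 at the transition state. Which motion carries the molecule over the top? The saddle point has a single imaginary frequency of 397i cm-1, and in it N1-C3 makes up 79% of the stretching of the two forming and breaking bonds in the imaginary mode. As to the course of the bond changes, along the path the bonds change in one stage, and as to position, the saddle point is early.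

What remains is the cost of passing through the three-membered ring and the place where the step ends. Here energies are given in electronic energy at B3LYP-D3(BJ)/def2-SVP in the gas phase, unless something else is named, and a barrier is counted from the minimum at the reactant end of the path. The calculation gives a 26.0 kcal/mol barrier. The migration of the acid group to N1 ends with a reaction energy of -34.8 kcal/mol between the minima at the two ends of the path at B3LYP-D3(BJ)/def2-SVP.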